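I begin with what the forecaster could see. It had the structures, the bonds that change, the level, the medium and the question. It had no number from the calculation. I write the step down as it stood in front of the forecaster: `CC(=O)/[CH:2]=[N+:1](\C)[CH2-:7].COC[CH:3]=[CH2:5]>>COC[C@H:3]1[C@H:2](C(C)=O)[N:1](C)[CH2:7][CH2:5]1`.

The step drawn here, read from left to right, is a 1,3-dipolar cycloaddition of an azomethine ylide to an alkene.

Partner A is `[CH2-:7]/[N+:1](C)=[CH:2]/C(C)=O`, which bears N1, C2 and C7, and partner B is `[CH2:5]=[CH:3]COC`, which bears C3 and C5.

I read the drawing. C2 carries the acetyl group, and C7 is a bare methylene. N1 carries a methyl group and joins C2 to C7. C3 carries the methoxymethyl group, and C5 is the terminal methylene. C2-C3 forms and C7-C5 forms. The drawn product holds a five-membered ring.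

Now the forecaster's reasoning. The forecaster reasoned that the acetyl group would drain negative charge from C2 by conjugation. It thought that C2 would be the stabilized, less nucleophilic end, and the harder one to reach. It judged that C7 would be the nucleophilic end. It assumed that the methoxymethyl group on C3 would be only a weak donor. It judged that C5 would be the more accessible alkene carbon. It concluded that C7 would reach for C5 with that bond advanced, and that C2-C3 would stay considerably longer.

The barrier came next. It reasoned that an alkene with no withdrawing group would leave a larger frontier-orbital gap than an activated one. It thought that reorganizing the acetyl-stabilized ylide toward the product would cost extra. It expected both costs to show in the barrier above the complex.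

The last question was the position of the transition state. The forecaster reasoned that bond formation would be partial at both sites, and that charge would not yet have relocated fully. It concluded that the transition state would be central.

I turn to the calculation. The path in question is the exo one, with the carbonyl group on C2 s-cis. The calculation locates a saddle point with a single imaginary frequency of 340i cm-1. The path has a single stage.

I take the forming bonds one at a time. At the acetyl end I find C2-C3 at 2.54 Å at the transition state. The forecast of 2.40 Å for C2-C3 came out 0.14 Å too short, which counts as a hit.

At the methylene end the optimised structure has C7-C5 at 2.23 Å. The forecast of 2.15 Å for C7-C5 came out 0.08 Å too short, which counts as a hit.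

For scale, I set beside these C2-C3 at 1.57 Å at the product end of the path and C7-C5 at 1.55 Å. Next I look at the motion across the saddle. Of the stretching of the two forming bonds in the imaginary mode, C7-C5 makes up 76%.

Lengths are done, and I go on to the bonding. Bond orders are Wiberg bond orders in the IAO basis and charges are IAO charges, at B3LYP-D3(BJ)/def2-SVP. I read a bond order of 0.22 for C2-C3 at the transition state and a bond order of 0.35 for C7-C5. Two bonds within the partners come into it as well, with a bond order of 1.60 for C3-C5 and a bond order of 1.36 for C7-N1. I note a synchronicity of 0.79 at the transition state. C2-C3 stands at 21% of its change in bond order at the transition state, and C7-C5 stands at 33% of its change in bond order. The two forming bonds have made 27% of their change in bond order on average. The blind forecast that the transition state would be central does not hold: this is an early transition state.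

Only now do I need energies. What follows is enthalpy at ωB97M-V/def2-TZVP on geometries from B3LYP-D3(BJ)/def2-SVP in the gas phase, with each barrier counted from the complex of the two partners, wherever nothing else is named. Reshaping the ylide costs partner A an electronic distortion energy of partner A of 8.4 kcal/mol at B3LYP-D3(BJ)/def2-SVP in the gas phase. Partner B pays an electronic distortion energy of partner B of 7.4 kcal/mol at B3LYP-D3(BJ)/def2-SVP in the gas phase. Against these costs stands an electronic interaction energy of -18.8 kcal/mol between the two distorted partners at the transition state at B3LYP-D3(BJ)/def2-SVP in the gas phase.

I look to the far end of the path, where the step delivers a reaction energy of -46.6 kcal/mol at ωB97M-V/def2-TZVP//B3LYP-D3(BJ)/def2-SVP in the gas phase, in enthalpy, between the minima at the two ends of the path. One number remains. The step has to clear a 7.2 kcal/mol barrier at ωB97M-V/def2-TZVP//B3LYP-D3(BJ)/def2-SVP in the gas phase, in enthalpy, above the complex of the two partners. The blind forecast of 16.0 kcal/mol for the barrier in enthalpy above the complex of the two partners at ωB97M-V/def2-TZVP//B3LYP-D3(BJ)/def2-SVP in the gas phase came out 8.8 kcal/mol too high.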